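`[CH2:2]=[S+:3][O-:7].C[C:4](C)=[CH:8]c1ncco1`

Which bonds between the labelled atoms C2, S3, C4, O7 and C8 have to be made and broken in `[CH2:2]=[S+:3][O-:7].C[C:4](C)=[CH:8]c1ncco1>>C[C:4]1(C)[CH2:2][S:3][O:7][C@@H:8]1c1ncco1`? The step drawn here, read from left to right, is a 1,3-dipolar cycloaddition of a sulfine (a thiocarbonyl oxide) to an alkene.

Which bonds are new on the product side? Two bonds form: C2-C4 and O7-C8.

Which bonds are gone? No atom leaves either partner, and no pair of bonded atoms comes apart. C2-S3 drops to a single bond, and C4-C8 drops to a single bond.

What are the two molecules on the left? `[CH2:2]=[S+:3][O-:7]` is the sulfine: C2 is a methylene end, double-bonded to S3, which bears the formal positive charge, and O7, bonded to S3, bears the formal negative charge. `C[C:4](C)=[CH:8]c1ncco1` is the alkene, with its double bond between C4 and C8. C4 carries two methyl groups. C8 carries one hydrogen and an oxazole ring, attached through the ring carbon that lies between nitrogen and oxygen.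

What stands on the right? `C[C:4]1(C)[CH2:2][S:3][O:7][C@@H:8]1c1ncco1` is a single molecule with no formal charges, and its five-membered ring runs C2, S3, O7, C8, C4. C8 is a stereocentre, drawn with one configuration.

By reaction energy is meant the difference between the separate, relaxed molecules of the two sides; all energies are electronic energies in the gas phase; the geometries come from B3LYP-D3(BJ)/def2-SVP and stay the same at both levels.

For this step the calculation gives a reaction energy of -29.0 kcal/mol at B3LYP/def2-SVP and of -38.1 kcal/mol at B3LYP-D3(BJ)/def2-SVP; that is a shift of -9.1 kcal/mol.

In this class, with 512 steps counted, the same change of level shifts the reaction energy by -9.6 kcal/mol in the median, by -11.6 kcal/mol to -7.4 kcal/mol in eight of ten; this step is among those counted and lies inside that span.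

With a further step of this class in hand, the reaction energy at B3LYP-D3(BJ)/def2-SVP is estimated as the one at B3LYP/def2-SVP less 9.6 kcal/mol, allowing 2.2 kcal/mol, as far as that span reaches from the median; the margin is on the shift between the two levels alone, not on how accurate either level is.

On this step: -29.0 kcal/mol less 9.6 kcal/mol gives -38.6 kcal/mol, where B3LYP-D3(BJ)/def2-SVP gives -38.1 kcal/mol, 0.5 kcal/mol away, inside the margin. A basis as small as def2-SVP describes oxidised sulfur poorly. With the geometries unchanged, a better level, ωB97M-V/def2-TZVP, gives this step a reaction energy of -31.0 kcal/mol.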